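I read the two drawings and commit to what they show. In `CC(=O)N[CH2:4][CH2:5][Se@@:7](C)=[O:3]` an acetamido group sits on C4. In `C[Se@@:7](=[O:3])[CH2:5][CH2:4]C(F)(F)C(F)(F)F` a pentafluoroethyl group sits on C4. C4 carries H4. Next to it stands C5, which carries Se7. Se7 bears a methyl group and the oxygen O3. Nothing else differs. The one change sits directly on an atom that loses a bond.

I write the step for the acetamido member: `CC(=O)N[CH2:4][CH2:5][Se@@:7](C)=[O:3]>>CC(=O)N[CH:4]=[CH2:5].C[Se:7][OH:3]`. For the pentafluoroethyl member I write `C[Se@@:7](=[O:3])[CH2:5][CH2:4]C(F)(F)C(F)(F)F>>C[Se:7][OH:3].FC(F)(F)C(F)(F)[CH:4]=[CH2:5]`. H4-O3 forms. H4-C4 breaks. C5-Se7 breaks. C4-C5 rises to a double bond, and Se7-O3 drops to a single bond.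

The forecaster reasoned that the pentafluoroethyl group would pull electron density away from C4 and would make H4 easier to transfer to O3. It reasoned that this group would also stabilize partial negative character on C4. The forecaster thought that the acetamido nitrogen would push density onto C4 and would make H4 less acidic. It expected a contact between the amide hydrogen and O3 to lower the reactant minimum, and it reasoned that this contact would be largely lost at the transition state. The forecaster concluded that both effects would point the same way. It expected the pentafluoroethyl member to have the lower barrier, and it guessed a gap between the two members.

The level is ωB97M-V/def2-TZVP//B3LYP-D3(BJ)/def2-SVP in the gas phase and the energies are given in electronic energy, unless something else is named; a barrier is counted from the reactant at its lowest located minimum. The blind forecast that the pentafluoroethyl member would have the lower barrier holds: the barrier in electronic energy above the reactant at its lowest located minimum at ωB97M-V/def2-TZVP//B3LYP-D3(BJ)/def2-SVP in the gas phase for the pentafluoroethyl member, 24.3 kcal/mol, is lower than that for the acetamido member, 30.0 kcal/mol. On the size of the gap, the blind forecast of 3.0 kcal/mol for the gap by which the pentafluoroethyl member would lie below the other, both barriers taken in electronic energy above the reactant at its lowest located minimum at ωB97M-V/def2-TZVP//B3LYP-D3(BJ)/def2-SVP in the gas phase, came out 2.7 kcal/mol too small. In the calculation, the barrier in electronic energy above the reactant at its lowest located minimum at ωB97M-V/def2-TZVP//B3LYP-D3(BJ)/def2-SVP in the gas phase of the pentafluoroethyl member lies 5.7 kcal/mol below that of the acetamido member.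

Now I look inside each transition state. Charges are IAO charges and bond orders are Wiberg bond orders in the IAO basis, at B3LYP-D3(BJ)/def2-SVP. The transition state is central in both members.

The group stands on C4, the atom that gives up H4. I ask about the two bonds to H4 next. H4-C4 and H4-O3 are about equally far along at the transition state of the acetamido member. H4-C4 and H4-O3 are about equally far along at the transition state of the pentafluoroethyl member. The two members are about the same in the share of its change in bond order that H4-O3 has made, the share of its change in bond order that H4-C4 has made, the charge on H4, the charge on C5 and the charge on O3, all at the transition state.

My next bond is C5-Se7. The share of its change in bond order that C5-Se7 has made at the transition state of the pentafluoroethyl member, 36%, is smaller than that at the transition state of the acetamido member, 44%. At the transition state of the pentafluoroethyl member, C5-Se7 is less advanced than H4-O3. H4-C4 is further along than C5-Se7 at the transition state of the pentafluoroethyl member.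

What sits on C4 itself? The charge on C4 at the transition state of the pentafluoroethyl member, -0.34 e, is more negative than that at the transition state of the acetamido member, -0.19 e.

Where does the step end? The reaction energy in electronic energy between the separate, relaxed molecules of the two sides at ωB97M-V/def2-TZVP//B3LYP-D3(BJ)/def2-SVP in the gas phase for the pentafluoroethyl member, 4.4 kcal/mol, is higher than that for the acetamido member, 0.6 kcal/mol.

I turn to the selenium atom. The charge on Se7 at the transition state of the acetamido member, 0.73 e, is more negative than that at the transition state of the pentafluoroethyl member, 0.78 e.

Does the charge on Se7 at the transition state go along with the barrier here?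

In this pair the lower barrier in electronic energy above the reactant at its lowest located minimum at ωB97M-V/def2-TZVP//B3LYP-D3(BJ)/def2-SVP in the gas phase goes with the more positive charge on Se7 at the transition state.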